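`C[C:5](C)([CH:8]=O)[CH2:7][OH:2]`

Bonds to make and break here: C8-O2, C5-C8 and C7-O2, in `C[C:5](C)([CH:8]=O)[CH2:7][OH:2]>>C[C:5](C)=[CH2:7].O=[CH:8][OH:2]`. The bonds that change in this step: a carbon-oxygen bond forms, a carbon-carbon bond breaks, a carbon-oxygen bond breaks and a carbon-carbon single bond becomes a double bond; the members of its class, steps that start from one molecule, drawn from two public data sets and recomputed here, share this pattern. The sorting looks at the changing bonds and at which of them share an atom, at nothing beyond in the molecule; the members hold up to 10 non-hydrogen atoms. The reactant `C[C:5](C)([CH:8]=O)[CH2:7][OH:2]` carries an aldehyde group and a primary alcohol group on the same carbon skeleton. C5 is its quaternary centre: it bears two methyl groups, the formyl carbon C8 and the methylene carbon C7. C7 bears the hydroxyl oxygen O2 and two hydrogens. C8 bears one hydrogen and the carbonyl oxygen. Walking the chain from O2 to C8 means passing through C7 and C5, and as drawn O2 and C8 share no bond. In this step C8-O2 forms across that chain. C5-C8 breaks, which takes the formyl carbon off the quaternary centre, and C7-O2 breaks, which takes the oxygen off the methylene carbon. C5-C7 rises to a double bond. The reacting atoms C5, C7, O2 and C8 form a ring of four atoms at the saddle point. The products are `[CH2:7]=[C:5](C)C`, isobutene, with C7 now a methylene end, and `O=[CH:8][OH:2]`, formic acid, where C8 now bears O2 as its hydroxyl oxygen. Barriers from the minimum at the reactant end of the path, in electronic energy, in the gas phase, on geometries optimised at B3LYP-D3(BJ)/def2-SVP. -2.3 kcal/mol: by so much this step's barrier moves from M06-2X/def2-TZVP, 64.5 kcal/mol, to ωB97M-V/def2-TZVP, 62.2 kcal/mol. For that change the class's median is -2.2 kcal/mol over 343 steps computed alike; eight of ten lie between -3.1 kcal/mol and -0.5 kcal/mol; this step lies inside that span. What to allow for on a next step of this class computed alike: 1.7 kcal/mol around the barrier at M06-2X/def2-TZVP with the class's median added, as in eight of ten or more of these steps. This step's own barriers, 64.5 kcal/mol at M06-2X/def2-TZVP and 62.2 kcal/mol at ωB97M-V/def2-TZVP, differ by 2.3 kcal/mol; the class's median added gives a sum of 62.3 kcal/mol, 0.1 kcal/mol away: within the allowance. This step is itself among the 343 steps counted.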